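Question: how does `O=NNCCO` break up into `O=NCO` and `C=N` in one step, where does the transition state lie on the path, and how high is the barrier?

Start with the groups around the reacting atoms in `O=[N:3][NH:4][CH2:1][CH2:9]O`. N3 is the nitrogen of a nitroso group and carries a double bond to oxygen. It is joined to N4, which bears one hydrogen. N4 is joined to the methylene carbon C1, and C1 to the methylene carbon C9, which carries the hydroxyl group. Four bonds change. C9-N3 forms. C9-C1 breaks. N4-N3 breaks. C1-N4 rises to a double bond, which gives the imine `[CH2:1]=[NH:4]`. The atoms C9, C1, N4 and N3 make up a ring of four atoms in the transition state, so the hydroxymethyl carbon moves from one end of a chain of three atoms to the other.

What would one expect from the structures alone? The forecaster reasoned that a saturated carbon migrating across a four-centre array has no lone pair or pi system placed to support it. It reasoned that the hydroxyl group could help only weakly, and that the gain from the new double bond and from the release of the nitrogen-nitrogen bond would come too far along to ease the entry. A large barrier was therefore expected. On the sequence, the forecaster thought that the migrating carbon must detach from C1 before it can reach N3 at a workable angle, so C9-C1 should change before C9-N3. The forecaster pictured a path in two stages, with carbon-carbon stretching expected in the opening stage and the remaining bond changes expected in the closing one. The transition state was expected to be central.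

Now follow the path from the reactant end. Two conventions are needed: energies are given in electronic energy at B3LYP-D3(BJ)/def2-SVP in the gas phase, unless something else is named, and a barrier is counted from the minimum at the reactant end of the path, and bond orders are Wiberg bond orders in the IAO basis. Look at where the four ring atoms stand at the start of the stretch: at 2% of the stretch of the path in which the bonds change the electronic energy at B3LYP-D3(BJ)/def2-SVP in the gas phase is 25.7 kcal/mol above the minimum at the reactant end of the path, with C9-N3 at 2.63 Å (bond order 0.01), C9-C1 at 1.57 Å (0.98), N4-N3 at 1.41 Å (1.14).

The next thing to look at is the top of the profile, and again the three bonds of the ring. The calculation finds that at 50% of that stretch the energy is 76.5 kcal/mol, with C9-N3 at 2.24 Å (bond order 0.34), C9-C1 at 2.25 Å (0.35), N4-N3 at 1.83 Å (0.55). This is also where the saddle point sits: the transition state comes at 50% of the stretch of the path in which the bonds change. On its position, the blind forecast that the transition state would be central holds: judged by how far the bond changes have come, the transition state is central.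

How are the changes spread over the path? For the bond that closes, the calculation gives that C9-N3 reaches half of its change at 61% of the stretch of the path in which the bonds change. For the two that open, C9-C1 reaches half of its change at 43% of that stretch, and N4-N3 reaches half of its change at 42% of that stretch. On the sequence, the blind forecast that C9-C1 would change before C9-N3 along the path has the numbers leaning in its favour: they put C9-C1 ahead, though not by enough on every measure for a firm call. On the shape of the path, the forecast that the path would run in two stages does not hold: along the path the bonds change in one stage.

How high is the climb? The calculation gives a 76.5 kcal/mol barrier in electronic energy above the minimum at the reactant end of the path at B3LYP-D3(BJ)/def2-SVP in the gas phase. On the same geometries it gives an 82.2 kcal/mol barrier in electronic energy above the minimum at the reactant end of the path at ωB97M-V/def2-TZVP//B3LYP-D3(BJ)/def2-SVP in the gas phase. On the height, the blind forecast of 58.0 kcal/mol for the barrier in electronic energy above the minimum at the reactant end of the path at B3LYP-D3(BJ)/def2-SVP in the gas phase came out 18.5 kcal/mol too low.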